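`CCC(=O)[N-:6][N+:1](C)=[CH2:4].C1CC1[C:5]#[CH:8]`

Bonds to make: C4-C5 and N6-C8, both read off `CCC(=O)[N-:6][N+:1](C)=[CH2:4].C1CC1[C:5]#[CH:8]>>CCC(=O)[N:6]1[N:1](C)[CH2:4][C:5](C2CC2)=[CH:8]1`.

As drawn, from left to right, this step is a 1,3-dipolar cycloaddition of an azomethine imine to an alkyne.

Left side, the azomethine imine: an open chain in which C4 is a methylene end, double-bonded to N1. N1 has the formal plus charge and carries a methyl group. N6 has the formal minus charge and carries a propanoyl group, which makes it an acylated nitrogen. Left side, the alkyne: a terminal one, with the triple bond between C5 and C8. C5 carries a cyclopropyl group and C8 carries one hydrogen.

Right side: one neutral molecule with a five-membered ring. The ring runs N1, N6, C8, C5, C4. Note the orientation as drawn: C4-C5 joins the methylene end to the alkyne carbon with the cyclopropyl group, and N6-C8 joins the acylated nitrogen to the terminal alkyne carbon.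

Bonds lost: nothing comes apart outright, but two bonds give up multiple-bond character. C4-N1 drops to a single bond. C5-C8 goes from triple to double and stands in the ring on the product side. The formal plus on N1 and the formal minus on N6 are both gone in the product.

Energies, geometries and harmonic frequencies alike come from B3LYP-D3(BJ)/def2-SVP, gas phase; a reaction energy here is the product side's energy less the reactant side's, taken between the separate, relaxed molecules of the two sides; the class is one in which two molecules become one; 298.15 K, every species an ideal gas at 1 atm. This step's reaction energy is -64.0 kcal/mol in electronic energy and -45.4 kcal/mol in free energy: a correction of +18.6 kcal/mol. Two molecules end as one, so free motion has turned into vibration: the entropy term alone comes to +15.2 kcal/mol; the remaining +3.4 kcal/mol of the correction comes from zero-point energy and thermal enthalpy. Across all classes, over 22,021 computed steps in which two molecules become one (none larger than 28 non-hydrogen atoms), the corrections have their median at +18.1 kcal/mol; +16.1 kcal/mol to +19.7 kcal/mol holds four in five; so a step of no known class is estimated by its electronic reaction energy plus 18.1 kcal/mol, with 2.0 kcal/mol as the margin. That margin comes from the classes counted, most of them cycloadditions, and does not hold for every class: many steps that join two molecules add only about 15 kcal/mol. Within the class, over 137 counted steps, the correction has its median at +18.1 kcal/mol; +16.6 kcal/mol to +19.4 kcal/mol holds four of five; the step told here stands inside that range. With the class known, add 18.1 kcal/mol to a further step's electronic reaction energy to get the one in free energy, with a margin of 1.5 kcal/mol (how far that range reaches from its median); the two margins come from how far the corrections scatter; the error of the level itself is in neither. On this step the coarser rule gives -45.9 kcal/mol against -45.4 kcal/mol computed: 0.5 kcal/mol apart, inside the coarser rule's margin of 2.0 kcal/mol. With the class's median instead, -64.0 kcal/mol plus 18.1 kcal/mol makes -45.9 kcal/mol, 0.5 kcal/mol away from the computed -45.4 kcal/mol, inside the class's margin of 1.5 kcal/mol; on this step neither rule is the closer.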